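In `O=C1C=C(Br)C(=O)[CH:2]=[CH:9]1`, C2 and C9 each carry one hydrogen and each stand next to a carbonyl group. The bromine stands on the other double bond of the ring, on the carbon bonded to the carbonyl carbon beside C2. In `[CH2:6]=[CH:5][CH:3]=[CH2:8]`, the end carbons C6 and C8 are bare methylene groups. The whole change, as drawn, is `[CH2:6]=[CH:5][CH:3]=[CH2:8].O=C1C=C(Br)C(=O)[CH:2]=[CH:9]1>>O=C1C=C(Br)C(=O)[C@H:2]2[CH2:8][CH:3]=[CH:5][CH2:6][C@@H:9]12`. Two bonds form, C6-C9 and C8-C2. C9-C2 drops to a single bond, as do C6-C5 and C3-C8, and C5-C3 rises to a double bond. The step drawn here, read from left to right, is a Diels-Alder reaction. The saddle point between the two ends is endo, with the reacting atoms in a ring of six.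

What has to be known before anyone quotes a barrier for this step? Which kind of energy is meant, and from which zero is it counted? Does the number stay put when the kind of energy changes? Does it stay put when the zero moves?

Barriers are counted from the separated molecules; unless something else is named they are given in electronic energy, in the gas phase, at ωB97M-V/def2-TZVP//B3LYP-D3(BJ)/def2-SVP. On that footing the calculation gives a barrier in electronic energy above the separated molecules at ωB97M-V/def2-TZVP//B3LYP-D3(BJ)/def2-SVP in the gas phase that comes to 12.3 kcal/mol. What stands there once zero-point energy is added? The same saddle point then carries a barrier in electronic energy with zero-point energy above the separated molecules at ωB97M-V/def2-TZVP//B3LYP-D3(BJ)/def2-SVP in the gas phase that comes to 14.3 kcal/mol. Enthalpy is the next kind to ask about, and for it the step has a barrier in enthalpy above the separated molecules at ωB97M-V/def2-TZVP//B3LYP-D3(BJ)/def2-SVP in the gas phase that comes to 13.4 kcal/mol. And the free energy? This kind brings a barrier in free energy (harmonic, 1 atm) above the separated molecules at ωB97M-V/def2-TZVP//B3LYP-D3(BJ)/def2-SVP in the gas phase that comes to 27.4 kcal/mol. How large is the step from one kind to the other? Going from electronic energy to free energy (harmonic, 1 atm) at B3LYP-D3(BJ)/def2-SVP in the gas phase raises the barrier, counted from the separated molecules, by 15.1 kcal/mol. Does the treatment of the low modes touch the free energy? With that treatment the step shows a barrier in free energy (low modes after Grimme, 1 atm) above the separated molecules at ωB97M-V/def2-TZVP//B3LYP-D3(BJ)/def2-SVP in the gas phase that comes to 27.9 kcal/mol.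

One choice remains inside the free energy. For dissolved molecules the standard state of a free energy is the fixed concentration at which each species is taken to be present. With that reference the harmonic treatment shows a barrier in free energy (harmonic, 1 M) above the separated molecules at ωB97M-V/def2-TZVP//B3LYP-D3(BJ)/def2-SVP in the gas phase that comes to 25.5 kcal/mol. The low-mode treatment, on the same reference, shows a barrier in free energy (low modes after Grimme, 1 M) above the separated molecules at ωB97M-V/def2-TZVP//B3LYP-D3(BJ)/def2-SVP in the gas phase that comes to 26.0 kcal/mol.

Now the zero itself. The two molecules can also meet as a complex, and the count can start from that minimum. From there the calculation places a barrier in electronic energy above the complex of the two partners at ωB97M-V/def2-TZVP//B3LYP-D3(BJ)/def2-SVP in the gas phase that comes to 15.4 kcal/mol. The free energy from the same complex comes out as a barrier in free energy (harmonic, 1 M) above the complex of the two partners at ωB97M-V/def2-TZVP//B3LYP-D3(BJ)/def2-SVP in the gas phase that comes to 19.1 kcal/mol.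

And how far apart do the two zeros lie? Counted from the complex of the two partners the barrier in electronic energy at B3LYP-D3(BJ)/def2-SVP in the gas phase is 5.7 kcal/mol higher than counted from the separated molecules. Keep basis-set superposition in mind: with a double-zeta basis, partners that sit close use each other's basis functions, so the complex and the saddle point both come out a few kcal/mol too low relative to the separated molecules.

Where does the step lead? The path spans a -37.7 kcal/mol reaction energy in electronic energy between the minima at the two ends of the path at B3LYP-D3(BJ)/def2-SVP in the gas phase. The step has a -42.0 kcal/mol reaction energy in electronic energy between the minima at the two ends of the path at ωB97M-V/def2-TZVP//B3LYP-D3(BJ)/def2-SVP in the gas phase.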